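The forecaster could see the drawn structures, the bonds that change and the boat shape asked for; it could see no energy, no distance and no bond order. The starting material is `Oc1ccc([C:8]([O:3][CH2:4][CH:6]=[CH2:2])=[CH2:5])cc1`, an ether in which O3 links the allyl carbon C4 to C8. C8 also carries the hydroxyphenyl ring and the methylene end C5. The product is the ketone `Oc1ccc([C:8](=[O:3])[CH2:5][CH2:2][CH:6]=[CH2:4])cc1`. Reading one drawing against the other, O3-C4 breaks and C5-C2 forms. C8-O3 rises to a double bond, and so does C4-C6. C5-C8 drops to a single bond, and so does C6-C2. The six reacting atoms form a ring at the transition state, and that ring is a boat.

From these drawings the forecaster reasoned that the aryl ring on C8 would steady positive character growing on that carbon as the ether bond lets go. It expected this to take something off the barrier of a plain allyl vinyl ether. The forecaster thought the boat would cost extra through eclipsing and poorer overlap than a chair. Weighing the two, it expected the boat penalty to count for more than the help from the ring. For the geometry, the forecaster pictured a breaking carbon-oxygen bond that would be stretched but still holding, and it pictured a forming carbon-carbon bond that would still be long. The forecaster judged both bonds to be about midway through their change, so it expected a transition state that was neither close to the starting ether nor close to the ketone.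

Now to the computed saddle point, starting with the geometry. The ether bond begins with an O3-C4 distance of 1.42 Å at the reactant end of the path, and the optimised structure has an O3-C4 distance of 1.92 Å at the transition state. For this bond, the forecast of 1.92 Å for O3-C4 came out exactly right, which counts as a hit. The carbon-carbon contact shows a C5-C2 distance of 2.40 Å, on its way to a C5-C2 distance of 1.54 Å at the product end of the path. The blind forecast of 2.25 Å for C5-C2 at the transition state came out 0.15 Å too short, which counts as a hit. The structure has a single imaginary frequency of 439i cm-1, and in that motion O3-C4 makes up 52% of the stretching of the two forming and breaking bonds in the imaginary mode.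

How far have the bonds come at this point? A word on terms: by bond order is meant the Wiberg bond order in the IAO basis, by charge the IAO charge, at B3LYP-D3(BJ)/def2-SVP. In the calculation, O3-C4 stands at 54% of its change in bond order at the transition state, while C5-C2 stands at 30% of its change in bond order. C5-C2 is thus less far along than the forecaster's guess of about midway. The four bonds of the ring that only change order can be read the same way. On the oxygen side there are a bond order of 1.33 for C8-O3 and a bond order of 1.47 for C5-C8. The allyl part shows a bond order of 1.38 for C4-C6 and a bond order of 1.55 for C6-C2. Averaged over the pair, the two forming and breaking bonds have made 42% of their change in bond order on average. On where the saddle point lies between the two ends: the blind forecast that the transition state would be central holds: this is a central transition state.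

That leaves the energies, and the convention comes with them: unless something else is named, an energy here is an electronic energy at ωB97X-D/def2-TZVP on geometries from B3LYP-D3(BJ)/def2-SVP in the gas phase, and a barrier is counted from the reactant at its lowest located minimum. The ketone side lies at a -23.5 kcal/mol reaction energy in electronic energy between the separate, relaxed molecules of the two sides at ωB97X-D/def2-TZVP//B3LYP-D3(BJ)/def2-SVP in the gas phase. The choice of method matters for the climb: with the saddle point and the minima on both sides kept as optimised at B3LYP-D3(BJ)/def2-SVP, the barrier in electronic energy above the reactant at its lowest located minimum in the gas phase comes to 27.7 kcal/mol at B3LYP-D3(BJ)/def2-SVP, 26.1 kcal/mol at B3LYP-D3(BJ)/6-31G(d), 34.1 kcal/mol at M06-2X/6-31G(d), 32.6 kcal/mol at ωB97X-D/6-311+G(d,p) and 33.6 kcal/mol at ωB97X-D/def2-TZVP. As to the height, the blind forecast of 34.0 kcal/mol for the barrier in electronic energy above the reactant at its lowest located minimum at ωB97X-D/def2-TZVP//B3LYP-D3(BJ)/def2-SVP in the gas phase came out 0.4 kcal/mol too high, which counts as a hit.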